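The forecaster had the drawn structures, the list of bonds that change, the level and the medium, and it had no number from the calculation: no energy, no length, no bond order. The step it looked at is `N[CH:9]([NH2:2])[CH2:4][CH:5]=O>>N[CH:9]=[CH2:4].O=[CH:5][NH2:2]`.

Read from left to right, the starting molecule is a chain of three carbons. C9 at one end carries two amino groups, one of them the N2 group, C4 is the methylene in the middle, and C5 at the other end is the aldehyde carbon with its oxygen. On the right stand two molecules, `[CH2:4]=[CH:9]N` with two carbons and `[NH2:2][CH:5]=O` with one. Two bonds break, C9-N2 and C4-C5, and one forms, N2-C5. C9-C4 rises to a double bond. The aldehyde carbon departs with its oxygen and now carries N2, while the other amino group stays on C9. Every hydrogen stays on the atom that carried it. N2, C9, C4 and C5 are the reacting atoms, and at the transition state they form a ring of four atoms.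

The forecaster reasoned that a rearrangement through four atoms would be costly by nature. It reasoned that the substituents would ease that cost. The lone pair of N2 should begin to add to C5, with the carbonyl oxygen taking up the negative charge. The second amino group on C9 should stabilise the positive charge building there as C9-N2 stretched. The forecaster pictured a push from the nitrogen lone pair and a pull from the charged end at C9. The barrier should therefore lie under what a nonpolar shift through four atoms would demand. The forecaster expected C9-N2 to be stretched a good way at the top of the climb. The forecaster expected C4-C5 to be stretched less, since that rupture should be the final event. The forecaster concluded that the top of the climb would stand near the middle of the path, since both products should be stable closed-shell species.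

How high is the climb? Turning to the calculation, what follows is electronic energy at ωB97M-V/def2-TZVP on geometries from B3LYP-D3(BJ)/def2-SVP in the gas phase wherever nothing else is named, with each barrier counted from the minimum at the reactant end of the path. With the saddle point and the minima on both sides kept as optimised at B3LYP-D3(BJ)/def2-SVP, the barrier in electronic energy above the minimum at the reactant end of the path in the gas phase comes to 43.7 kcal/mol at B3LYP-D3(BJ)/def2-SVP, 48.4 kcal/mol at M06-2X/def2-TZVP and 47.9 kcal/mol at ωB97M-V/def2-TZVP. The blind forecast of 38.0 kcal/mol for the barrier in electronic energy above the minimum at the reactant end of the path at ωB97M-V/def2-TZVP//B3LYP-D3(BJ)/def2-SVP in the gas phase lies 9.9 kcal/mol under the calculated value.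

What the step pays back is the next thing to ask. The step as a whole comes out at a -2.6 kcal/mol reaction energy in electronic energy between the minima at the two ends of the path at ωB97M-V/def2-TZVP//B3LYP-D3(BJ)/def2-SVP in the gas phase.

Then the geometry, bond by bond. One link ties the aldehyde carbon to the rest of the chain, and the optimised structures have C4-C5 measuring 1.51 Å at the reactant end of the path and C4-C5 measuring 1.65 Å at the transition state. The forecast of 2.05 Å for C4-C5 is 0.40 Å longer than the calculated value.

The other bond to break is the one that N2 leaves. The computed structures give C9-N2 measuring 1.46 Å at the reactant end of the path and C9-N2 measuring 2.06 Å at the transition state. The forecast of 1.95 Å for C9-N2 is 0.11 Å shorter than the calculated value and counts as a hit.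

Where N2 goes, a new bond has to appear. The calculation has N2-C5 measuring 1.59 Å, and the finished bond comes to N2-C5 measuring 1.36 Å at the product end of the path.

By bond order is meant the Wiberg bond order in the IAO basis, by charge the IAO charge, at B3LYP-D3(BJ)/def2-SVP. With that yardstick, how far has each bond come? For the three bonds that form or break, the calculation has N2-C5 with a bond order of 0.77 at the transition state, C4-C5 with a bond order of 0.77 and C9-N2 with a bond order of 0.39. The carbon pair of the new double bond has C9-C4 with a bond order of 1.09. N2-C5 has covered 61% of the way to its product bond order, and C9-N2 has covered 61% of the way to its product bond order. C4-C5 has covered 22% of the way to its product bond order.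

The path has a single stage. As for the sequence, along the path N2-C5 changes before C4-C5, and along the path C9-N2 changes before C4-C5.

Then the overall look of the path. On average the three forming and breaking bonds stand at 48% of their change in bond order at the transition state. The blind forecast that the transition state would be central holds: the transition state is central.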